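Two new bonds have to be made in `[CH2:8]=[N+:9]=[N-:7].c1coc([C:1]#[CH:6])c1>>c1coc([C:1]2=[CH:6][N:7]=[N:9][CH2:8]2)c1`: C8-C1 and N7-C6. C8 is the methylene carbon of the diazo partner, N7 is its terminal nitrogen, and N9 is the nitrogen between them. C1 is the alkyne carbon that bears the furan ring, and C6 is the alkyne carbon that bears hydrogen. C8-N9 drops to a single bond. C1-C6, drawn as a triple bond on the left, stands as a double bond on the right. The atoms C1, C6, N7, N9 and C8 are joined in sequence and C8 is joined back to C1, so the product is a ring of five atoms with the furan ring attached at C1.

The step drawn here, read from left to right, is a 1,3-dipolar cycloaddition of a diazo compound to an alkyne.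

The path from the two molecules to this ring passes over a saddle point, and the height of that point is the quantity at issue. How high does it lie above the separated molecules? And how much does that figure move when the same structures are taken to another level of theory?

Unless the sentence names something else, read every energy as electronic energy at ωB97M-V/def2-TZVP on geometries from B3LYP-D3(BJ)/def2-SVP in the gas phase and every barrier as measured from the separated molecules. For the step from the diazo partner and the alkyne to the ring, the calculation gives a 14.1 kcal/mol barrier at ωB97M-V/def2-TZVP//B3LYP-D3(BJ)/def2-SVP in the gas phase, in electronic energy, above the separated molecules.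

The second question takes the same saddle point through the other levels of theory in the calculation. Level after level on the same structures (the saddle point and the minima on both sides, from B3LYP-D3(BJ)/def2-SVP), the barrier in electronic energy above the separated molecules in the gas phase reads 10.8 kcal/mol at B3LYP-D3(BJ)/def2-SVP, 14.6 kcal/mol at B3LYP/6-31G(d), 13.3 kcal/mol at B3LYP-D3(BJ)/def2-TZVP, 11.7 kcal/mol at M06-2X/6-31G(d) and 14.1 kcal/mol at ωB97M-V/def2-TZVP.

These values can also be read as differences, starting from the level that supplied the geometries. From B3LYP-D3(BJ)/def2-SVP to B3LYP/6-31G(d)//B3LYP-D3(BJ)/def2-SVP the barrier, counted from the separated molecules, rises by 3.8 kcal/mol; both barriers are in electronic energy in the gas phase. A second comparison has the same starting point: from B3LYP-D3(BJ)/def2-SVP to B3LYP-D3(BJ)/def2-TZVP//B3LYP-D3(BJ)/def2-SVP the barrier, counted from the separated molecules, rises by 2.5 kcal/mol; both barriers are in electronic energy in the gas phase. A third closes the set: from B3LYP-D3(BJ)/def2-SVP to M06-2X/6-31G(d)//B3LYP-D3(BJ)/def2-SVP the barrier, counted from the separated molecules, moves by 0.9 kcal/mol: the two values count as about the same; both barriers are in electronic energy in the gas phase.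

What remains is the other end of the path, the ring itself. How far does the energy of the last minimum lie from that of the first?

The step has a reaction energy of -53.1 kcal/mol at B3LYP-D3(BJ)/def2-SVP in the gas phase, in electronic energy, between the minima at the two ends of the path. The ring closure also shows a reaction energy of -56.1 kcal/mol at ωB97M-V/def2-TZVP//B3LYP-D3(BJ)/def2-SVP in the gas phase, in electronic energy, between the minima at the two ends of the path.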